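I start at the reactant end. Two separate molecules stand here, and no bond has started to change. One is `C/N=[N+](\C)[N-]C(C)=O`, the other is `C=COC(=O)OC`. With labels on the reacting atoms, I write the step out in full: `CC(=O)[N-:6]/[N+:3](C)=[N:8]/C.COC(=O)O[CH:9]=[CH2:2]>>COC(=O)O[C@@H:9]1[N:6](C(C)=O)[N:3](C)[N:8](C)[CH2:2]1`. As drawn, from left to right, this step is a 1,3-dipolar cycloaddition of an azimine to an alkene.

I read the azimine atom by atom. It has a chain of three nitrogens: N6, N3, N8. N6 carries the negative charge and the acetyl group. N3 stands in the middle, with the positive charge and a methyl group. N8 carries the other methyl group and is drawn double to N3.

Now the alkene. C9 carries the oxygen of the methoxycarbonyloxy group. C2 is the methylene end.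

What has to happen? I match the ends as the drawing does. N8 meets C2. N6 meets C9. Two bonds form: N8-C2 and N6-C9. N8-N3 drops to a single bond. C2-C9 drops to a single bond as well. I commit to that reading.

The drawn product holds a five-membered ring of three nitrogens and two carbons. The acetyl group stays on N6. The methoxycarbonyloxy group stays on C9, and C9 is a stereocentre in the drawn product.

Two things are open for me: the place of the transition state on the path, and the height of the barrier. I fix my terms. Energies are given in electronic energy at B3LYP-D3(BJ)/def2-SVP in the gas phase, unless something else is named, and a barrier is counted from the complex of the two partners. The transition state computed for this step is the exo one. The bond orders are of Wiberg's kind, in the IAO basis.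

I put my eye on N8 and C2, then on N6 and C9. 26% into the stretch of the path in which the bonds change, the electronic energy at B3LYP-D3(BJ)/def2-SVP in the gas phase stands at 14.6 kcal/mol above the complex of the two partners; N8-C2 is 2.39 Å long (bond order 0.14), N6-C9 is 2.42 Å long (0.12).

Where does the transition state lie? The transition state lies at 51% of the stretch of the path in which the bonds change. Judged by how far the bond changes have come, the transition state is early.

How long are N8-C2 and N6-C9 at that saddle point? 51% into the stretch of the path in which the bonds change, the electronic energy at B3LYP-D3(BJ)/def2-SVP in the gas phase stands at 19.3 kcal/mol above the complex of the two partners; N8-C2 is 2.04 Å long (bond order 0.44), N6-C9 is 2.16 Å long (0.33).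

How high is the barrier? I get a barrier in electronic energy above the complex of the two partners at B3LYP-D3(BJ)/def2-SVP in the gas phase that comes to 19.3 kcal/mol. Next to it I set a barrier in electronic energy above the complex of the two partners at ωB97M-V/def2-TZVP//B3LYP-D3(BJ)/def2-SVP in the gas phase that comes to 23.2 kcal/mol. The path runs in one stage.

I go on to N8-C2 and N6-C9 once more, on the far side of the saddle point. 97% into the stretch of the path in which the bonds change, the electronic energy at B3LYP-D3(BJ)/def2-SVP in the gas phase stands at 14.2 kcal/mol below the complex of the two partners; N8-C2 is 1.48 Å long (bond order 0.98), N6-C9 is 1.61 Å long (0.89). At 97% of that stretch the path is not yet at its end: the energy there lies 12.7 kcal/mol above the minimum at the product end of the path. For the whole step I have a reaction energy in electronic energy between the minima at the two ends of the path at B3LYP-D3(BJ)/def2-SVP in the gas phase that comes to -26.9 kcal/mol.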